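The structures as drawn are `[CH:4](=[CH2:3])CN(c1[c:1]n(C)nc1-c1ncccc1)C(=O)c1ccccc1>>c12[c:1]([CH2:3][CH:4]CN1C(=O)c1ccccc1)n(nc2-c1ncccc1)C`. In the reactant, C1 is a ring carbon with an unpaired electron, and its ring neighbours are the methyl-bearing nitrogen and the carbon that carries the amide nitrogen. That amide nitrogen also holds a benzoyl group and the allyl group. A methylene links the amide nitrogen to C4, the inner alkene carbon, and C3 is the terminal methylene. The pyridyl group stands on the ring carbon next to the amide-bearing carbon. The change drawn is an attack of an aryl radical on an allyl group that makes a six-membered ring. One bond forms, C3-C1, and it closes the new ring. C3-C4 becomes a single bond, and in the product the radical centre is C4. How far apart are C3 and C1 at the saddle point, and how long is C3-C4 there? The optimised structures have C3-C4 at 1.32 Å in the path's first minimum. Next come a C3-C1 distance of 2.38 Å at the transition state and a C3-C4 distance of 1.34 Å in the transition structure. The new ring carries C3-C1 measuring 1.49 Å at the product end and a C3-C4 distance of 1.50 Å at the path's end. What is the barrier, and where does the step finish in energy? Throughout, the scale is gas-phase electronic energy, from the starting minimum. The energies and structures come from OrbMol v2, a neural network potential. The calculation shows a 3.6 kcal/mol barrier. For the step as a whole, the computed value is a reaction energy of -42.9 kcal/mol between the two end minima. The barrier comes from one initial conformer. The potential aims to copy ωB97M-V in def2-TZVPD.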